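`C[C:2](C)=[C:5]=O.C[C:7]#[CH:3]`

Take the two bonds that have to be made, C2-C7 and C5-C3, and read them off this reaction: `C[C:2](C)=[C:5]=O.C[C:7]#[CH:3]>>C[C:2]1(C)[C:5](=O)[CH:3]=[C:7]1C`. As drawn, from left to right, this step is a [2+2] cycloaddition of a ketene with an alkyne to a cyclobutenone. What are the two molecules you are looking at? On the left stands the ketene `C[C:2](C)=[C:5]=O`, with two adjacent double bonds running from C2 through C5 to the oxygen. C2 bears two methyl groups and no hydrogen, and C5 bears nothing beyond its double bonds to C2 and to the oxygen. Beside it stands the alkyne `[CH:3]#[C:7]C`, a chain of three carbons. C7 bears a methyl group, C3 bears a hydrogen, and a triple bond joins the two. Which atom of the ketene pairs with which atom of the alkyne? The drawn product tells you: the dimethyl carbon C2 pairs with the methyl-bearing C7, and the carbonyl carbon C5 pairs with the hydrogen-bearing C3. Does any bond break outright? No: two bonds form and none is lost. What you see besides are two changes of order. C2-C5, a double bond in the ketene, drops to a single bond. C3-C7, a triple bond in the alkyne, becomes a double bond. The carbon-oxygen double bond on C5 stays as drawn, and so do the three methyl groups and the hydrogen on C3. The product `C[C:7]1=[CH:3][C:5](=O)[C:2]1(C)C` holds what is new: a four-membered ring of C2, C5, C3 and C7, in which C2 is now a saturated ring carbon with its two methyl groups and C5 a ketone carbon. On geometries from B3LYP-D3(BJ)/def2-SVP throughout: electronic energies in the gas phase, with barriers from the separated molecules. 19.8 kcal/mol at B3LYP-D3(BJ)/def2-SVP, 22.2 kcal/mol at B3LYP-D3(BJ)/def2-TZVP: this step's barrier moves by +2.4 kcal/mol between the two. The class's own record, 33 steps computed alike: a median move of +2.9 kcal/mol, eight of ten from +2.2 kcal/mol to +3.8 kcal/mol: this step lies inside that span. What to allow for on a next step of this class computed alike: 0.9 kcal/mol around the barrier at B3LYP-D3(BJ)/def2-SVP with the class's median added, as in eight of ten or more of these steps. On this step itself 19.8 kcal/mol with the median added gives 22.7 kcal/mol, 0.5 kcal/mol from the 22.2 kcal/mol at B3LYP-D3(BJ)/def2-TZVP: within that allowance; without the median added the miss is 2.4 kcal/mol; this step is one of the 33 steps counted.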